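Start with what sits on the reacting atoms. In `C[C:6]([NH2:7])=O`, acetamide, the carbonyl carbon C6 carries a methyl group and a doubly bonded oxygen, and its third neighbour is N7, the amide nitrogen with its two hydrogens. In `N/[CH:4]=[N:9]\O`, C4 carries one hydrogen and an amino group and is doubly bonded to N9, and N9 carries a hydroxyl group. With its labels, the step is drawn as `C[C:6](=O)[NH2:7].N/[CH:4]=[N:9]\O>>C[C:6](=O)[N:9](O)[CH:4](N)[NH2:7]`. Steps of two public data sets, computed anew, with the same pattern of forming, breaking and order-changing bonds between the same elements make up its class.

Four atoms do the work: C6 and N7 come from the amide, C4 and N9 from its partner. The amide loses its carbon-nitrogen link, as C6-N7 breaks. Two new bonds then join the molecules, each linking one atom of the amide to one atom of the partner: C6-N9 forms, and N7-C4 forms. In the same step, C4-N9 drops to a single bond. At the saddle point the reacting atoms C6, N7, C4 and N9 form a ring of four atoms. The methyl group, the carbonyl oxygen, the hydroxyl group and the amino group on C4 all stay on the atoms that carried them, and no hydrogen changes its atom. Two molecules go in and one comes out, `C[C:6](=O)[N:9](O)[CH:4](N)[NH2:7]`. In it, N9 bears the acetyl group, its hydroxyl group and C4, while C4 bears its hydrogen and three nitrogens, with N7 as a second amino group beside the original one.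

On geometries from B3LYP-D3(BJ)/def2-SVP throughout: electronic energies in the gas phase, with barriers from the separated molecules. From M06-2X/def2-TZVP to ωB97M-V/def2-TZVP this step's barrier goes from 42.2 kcal/mol to 41.5 kcal/mol: by -0.7 kcal/mol. The class's own record, 106 steps computed alike: a median move of -0.8 kcal/mol, eight of ten from -1.7 kcal/mol to 0.0 kcal/mol: this step lies inside that span. A next step of this class computed alike: its barrier at M06-2X/def2-TZVP plus the class's median, give or take 0.9 kcal/mol, is what to expect at ωB97M-V/def2-TZVP: it held in eight of ten or more of these steps. On this step itself 42.2 kcal/mol with the median added gives 41.4 kcal/mol, 0.1 kcal/mol from the 41.5 kcal/mol at ωB97M-V/def2-TZVP: within that allowance; without the median added the miss is 0.7 kcal/mol; this step is one of the 106 steps counted.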